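One group is all we change on this board: the methoxymethyl group of `COC[N:5]([C:1](C)=[O:3])[Si:7](C)(C)C` is swapped for the difluoromethyl group of `C[C:1](=[O:3])[N:5](C(F)F)[Si:7](C)(C)C`. Nothing else differs. The acetyl group and the trimethylsilyl group stay where they are, both on N5. In each molecule the atom bound to N5 from the varied group is a carbon. That carbon carries a methoxy oxygen and two hydrogens in one member, and two fluorines and a hydrogen in the other.

Let us write the step out for the methoxymethyl member: `COC[N:5]([C:1](C)=[O:3])[Si:7](C)(C)C>>COC/[N:5]=[C:1](\C)[O:3][Si:7](C)(C)C`. Silicon travels from nitrogen to oxygen. Si7-O3 forms, Si7-N5 breaks, N5-C1 rises to a double bond and C1-O3 drops to a single bond. The difluoromethyl member goes through the same four changes: `C[C:1](=[O:3])[N:5](C(F)F)[Si:7](C)(C)C>>C/[C:1]([O:3][Si:7](C)(C)C)=[N:5]\C(F)F`. The varied group therefore sits directly on an atom that loses a bond, and one atom away from C1.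

Two things are open on the board. How high is the barrier in each member? And what do we find at each transition state, at the nitrogen that gives up silicon and at the oxygen that receives it?

We need a convention for the energies: energies are given in electronic energy at ωB97M-V/def2-TZVP//B3LYP-D3(BJ)/def2-SVP in the gas phase, unless something else is named, and a barrier is counted from the reactant at its lowest located minimum. The methoxymethyl member has a barrier for the methoxymethyl member of 17.2 kcal/mol in electronic energy above the reactant at its lowest located minimum at ωB97M-V/def2-TZVP//B3LYP-D3(BJ)/def2-SVP in the gas phase. The difluoromethyl member has a barrier for the difluoromethyl member of 16.2 kcal/mol in electronic energy above the reactant at its lowest located minimum at ωB97M-V/def2-TZVP//B3LYP-D3(BJ)/def2-SVP in the gas phase. Setting the two members beside each other, the barrier in electronic energy above the reactant at its lowest located minimum at ωB97M-V/def2-TZVP//B3LYP-D3(BJ)/def2-SVP in the gas phase of the methoxymethyl member lies 1.1 kcal/mol above that of the difluoromethyl member.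

Now we turn to the transition states, and a word on the measure we use for bonds: the bond orders are of Wiberg's kind, in the IAO basis, at B3LYP-D3(BJ)/def2-SVP. The group stands on N5. The bond to ask about next is Si7-N5: how long is it in each member, and what share of its change in bond order has it made? Then comes Si7-O3, at the other end of the silicon's journey, with the same two questions. In the calculation, the two members are about the same in the Si7-O3 distance, the Si7-N5 distance, the share of its change in bond order that Si7-O3 has made and the share of its change in bond order that Si7-N5 has made, all at the transition state. And where does the saddle point stand along the path? For this step, the transition state is central in both members.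

Next we go to the end of the step, to `COC/[N:5]=[C:1](\C)[O:3][Si:7](C)(C)C` and `C/[C:1](=[N:5]\C(F)F)[O:3][Si:7](C)(C)C`, each with silicon on oxygen and a double bond between N5 and C1. How does each product compare with its reactant? Between the two sides, the reaction energy in electronic energy between the separate, relaxed molecules of the two sides at ωB97M-V/def2-TZVP//B3LYP-D3(BJ)/def2-SVP in the gas phase for the methoxymethyl member, 4.3 kcal/mol, is higher than that for the difluoromethyl member, 1.1 kcal/mol.

How far does the barrier difference hang on the method? The functional used for the geometries supplies a second pair of barriers: the barrier in electronic energy above the reactant at its lowest located minimum at B3LYP-D3(BJ)/def2-SVP in the gas phase for the difluoromethyl member, 18.3 kcal/mol, is lower than that for the methoxymethyl member, 19.4 kcal/mol.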